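Let us start with the reaction on the board, and with what stands on each atom in it: `N#Cc1cccc([C:7]2=[CH:9][CH2:6][C:8](=[O:5])[CH2:1]2)c1>>N#Cc1cccc([C:7]([CH:9]=[CH2:6])=[CH2:1])c1.[C-:8]#[O+:5]`. What sits on the atoms that react? Take C8 to begin with: it carries O5 as its carbonyl oxygen, and its two other bonds run to C1 and C6. Both of those neighbours are methylene groups, each with two hydrogens and no other substituent. Now take the next atoms round the ring. C1 is attached to C7, and C7 bears a benzene ring. That benzene ring has a cyano group in the meta position relative to C7. C6 is attached to C9, and C9 bears a single hydrogen. C7 and C9 are joined by the double bond of the ring. So the two sides of the ketone differ as drawn: C1 stands next to the carbon with the benzene ring, C6 next to the carbon with the hydrogen. Count round the reactant and you find a ring of five carbons, a ketone with one carbon-carbon double bond in it.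

The step drawn here, read from left to right, is a cheletropic loss of carbon monoxide from a cyclic ketone to a diene.

What has to change to get from the left side to the right? Two bonds break, C6-C8 and C1-C8, and these are the two bonds from the carbonyl carbon to its methylene neighbours. That releases C8 and O5 as carbon monoxide, `[C-:8]#[O+:5]`. C8-O5 rises to a triple bond, and the drawn product has a formal negative charge on C8 and a formal positive charge on O5. And what becomes of the four carbons that remain? They make an open chain, running C1, C7, C9, C6. C6-C9 rises to a double bond. C7-C1 rises to a double bond. C9-C7 drops to a single bond. The product is the diene `[CH2:6]=[CH:9][C:7](=[CH2:1])c1cccc(C#N)c1`, with C1 and C6 as its two methylene ends, the benzene ring on C7 and the hydrogen on C9. The benzene ring and its cyano group stand on both sides of the arrow just as they are drawn in the reactant.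

Counted from the minimum at the reactant end of the path, the energies are electronic, at B3LYP-D3(BJ)/def2-SVP in the gas phase; how far a bond has come is measured by the share made of its change in Wiberg bond order from end to end of the path. This step's barrier is 54.4 kcal/mol and its reaction energy +31.0 kcal/mol. The saddle point has C6-C8 at 2.17 Å (bond order 0.38) and C1-C8 at 2.08 Å (bond order 0.43). The 333 steps of its class, computed alike, have a median of 58% for how far the two breaking bonds have come at the saddle point, and eight of ten lie between 56% and 60%; here it is 58% on the mean: this step lies inside that span. Of these steps the half with a reaction energy of +28.4 kcal/mol or under has its saddle points at a median of 57%, the other half at 58%: within a point of each other: in this class the two halves do not part; this step is of the more uphill half. From class to class: of the 87 classes computed alike, the third whose median reaction energies are the most downhill (-107.9 kcal/mol to -31.5 kcal/mol) has its classes' saddle points at a median of 27%, the middle third 39%, the third at the uphill end (-9.5 kcal/mol to +39.7 kcal/mol) 51%; this step's class, at +28.4 kcal/mol, is of the last third; for related steps textbooks know this direction, the more downhill the earlier the saddle point, as the Hammond postulate. Within 2 points of the median of this step's class: there lie eight of ten or more of its steps, and so much a next step of the class has to allow for. B3LYP-D3(BJ)/def2-SVP puts this step's reaction energy too high: on the same geometries ωB97M-V/def2-TZVP gives +25.6 kcal/mol. At ωB97M-V/def2-TZVP the median reaction energy for this step's class would be about +24 kcal/mol in place of +28.4 kcal/mol.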